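Let us start with what stands on the board. The reactant is `CC(=O)/[CH:4]=[CH:6]/[O:1][CH2:3]/[CH:9]=[CH:8]\C`, and the whole step is `CC(=O)/[CH:4]=[CH:6]/[O:1][CH2:3]/[CH:9]=[CH:8]\C>>CC(=O)[C@H:4]([C@@H:8](C)[CH:9]=[CH2:3])[CH:6]=[O:1]`. An ether oxygen, O1, links two unsaturated arms. On one side it is bonded to C6, which is doubly bonded to C4, and C4 carries an acetyl group. On the other side O1 is bonded to the methylene carbon C3, then comes C9, doubly bonded to C8, and C8 carries a methyl group. In the product `CC(=O)[C@H:4]([C@@H:8](C)[CH:9]=[CH2:3])[CH:6]=[O:1]` we find C4 bonded to C8, and O1 no longer bonded to C3. The bookkeeping is this: C4-C8 forms and O1-C3 breaks. C6-O1 rises to a double bond, giving the aldehyde, and C3-C9 rises to a double bond, giving the vinyl end. C4-C6 drops to a single bond, and C9-C8 drops to a single bond. The reacting atoms close a ring of six atoms at the transition state, and the path we follow is the boat one, with the acetyl carbonyl group in the s-trans arrangement relative to the C4-C6 double bond.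

What would one say from the drawing alone? The forecaster reasoned that the six atoms exchange their bonds through a single cyclic transition state, so that one stage with one barrier should result. The forecaster argued that the acetyl group on C4 would stabilise negative character developing at the oxygen end of the breaking bond, which should ease the cleavage. It thought that the methyl group on C8 would delay the new carbon-carbon bond. From both points it expected O1-C3 to change before C4-C8. The forecaster judged that a boat would cost more than a chair, and that the s-trans placement would take away some stabilisation by conjugation, so its barrier was expected to sit above that of the best chair path. With cleavage running on and bond making trailing, the forecaster pictured a transition state around the middle of the path.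

Now we walk along the computed path. Two conventions before we go. For the energies, what follows is electronic energy at B3LYP-D3(BJ)/def2-SVP in the gas phase wherever nothing else is named, with each barrier counted from the minimum at the reactant end of the path. For the bonds, the bond orders are of Wiberg's kind, in the IAO basis and the charges are IAO charges.

We stop on the way up and look at the ether link and at the gap between the two carbon termini: 23% into the stretch of the path in which the bonds change, the electronic energy at B3LYP-D3(BJ)/def2-SVP in the gas phase stands at 27.1 kcal/mol above the minimum at the reactant end of the path; C4-C8 is 2.65 Å long (bond order 0.09), O1-C3 is 1.85 Å long (0.56). At the top, the calculation gives a barrier in electronic energy above the minimum at the reactant end of the path at B3LYP-D3(BJ)/def2-SVP in the gas phase that comes to 30.2 kcal/mol. A single-point energy on the same geometry yields a barrier in electronic energy above the minimum at the reactant end of the path at ωB97M-V/def2-TZVP//B3LYP-D3(BJ)/def2-SVP in the gas phase that comes to 36.7 kcal/mol. On the height of the barrier, the blind forecast of 30.0 kcal/mol for the barrier in electronic energy above the minimum at the reactant end of the path at B3LYP-D3(BJ)/def2-SVP in the gas phase came out 0.2 kcal/mol too low, which counts as a hit.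

Where on the path does this top lie? The transition state comes at 40% of the stretch of the path in which the bonds change. The blind forecast that the transition state would be central holds: judged by how far the bond changes have come, the transition state is central.

Next we go past the top and look at the same two distances again, now on the product side: 74% into the stretch of the path in which the bonds change, the electronic energy at B3LYP-D3(BJ)/def2-SVP in the gas phase stands at 20.7 kcal/mol above the minimum at the reactant end of the path; C4-C8 is 2.04 Å long (bond order 0.63), O1-C3 is 2.42 Å long (0.06).

How do the two bonds share out the path? For the ether link, O1-C3 is half changed at 30% of the stretch of the path in which the bonds change, and for the carbon-carbon link, C4-C8 is half changed at 62% of that stretch. As to the sequence, the blind forecast that O1-C3 would change before C4-C8 along the path holds: along the path O1-C3 changes before C4-C8. That leaves the number of stages, and here the forecast that the path would run in one stage holds: the path runs in one stage.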